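The groups around the reacting atoms can be read from the drawing: `C1=C(CCC1=O)O[C@H:8]1[c:6]2cc(ccc2OC([C@H]1O)(C)C)C#N.O=C1[N:9](C(c2c1cccc2)=O)[O:4]>>c1c(C#N)c[c:6]2[C:8](OC3=CC(CC3)=O)[C@@H](C(Oc2c1)(C)C)O.c12C([N:9](C(=O)c2cccc1)[OH:4])=O`. C8 carries H8, the aromatic carbon C6, an oxygen linked to a cyclopentenone ring, and a neighbouring carbon with a hydroxyl group. The benzene ring that holds C6 also bears a cyano group. O4 sits on N9, and N9 stands between the two carbonyl groups of the phthalimide oxyl.

Which bonds must change? C8-H8 breaks and H8-O4 forms.

Read left to right, the step is a hydrogen atom transfer to the phthalimide N-oxyl radical.

What could one foresee from the structures? The forecaster saw the structures, the bonds that change, the method and the questions, but no number. The forecaster reasoned that C8 was benzylic through C6 and also carried the enol ether oxygen. The forecaster judged that this double activation would pull the barrier down. The cyano group and the hydroxyl-bearing carbon should deactivate the site and push the barrier up. The stabilised oxyl should be only moderately reactive. The forecaster pictured a transition state close to symmetric. The forecaster argued that oxygen-hydrogen bonds were intrinsically shorter, and that the forming bond should be the shorter one.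

How long are the two bonds at the transition state? The optimised structure has 1.22 Å for H8-O4 and 1.34 Å for C8-H8 in the transition state. The guess of 1.21 Å for H8-O4 came out 0.01 Å too short. For the breaking bond, the forecast of 1.30 Å for C8-H8 came out 0.04 Å too short. For scale, the structures on either side show C8-H8 measuring 1.09 Å in the path's first minimum and an H8-O4 distance of 0.98 Å at the product end of the path.

What happens in the bonds beside the transfer? C6-C8 has C6-C8 measuring 1.50 Å at the path's start, a C6-C8 distance of 1.46 Å at the transition state and a C6-C8 distance of 1.40 Å at the end of the path. N9-O4 has an N9-O4 length of 1.25 Å at the reactant end of the path, an N9-O4 distance of 1.32 Å at the saddle and an N9-O4 distance of 1.37 Å at the product end of the path.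

How high does the barrier lie? Here gas-phase electronic energy is meant, measured from the complex of the two partners. Structures and energies are those of OrbMol v2, a neural network potential. The potential imitates ωB97M-V with def2-TZVPD. A small network taught on related steps at the potential's target DFT level corrected each electronic energy. The computation returns a barrier that comes to 20.4 kcal/mol. The blind guess of 13.0 kcal/mol for the barrier came out 7.4 kcal/mol too low. The start is one located arrangement of the partners, in one conformer, which need not be the lowest.

Where does the step stop? The computed balance of the step is a reaction energy that comes to 4.9 kcal/mol from start to end of the path, with the products together as one complex. The electronic energies contain no zero-point energy, and a hydrogen moves in this step.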